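The bonds to be made and broken carry their atom labels in the reaction as drawn: `c1coc([C:4]([CH:7]=[CH2:5])=[O:9])c1.C1[CH:8]=[CH:2]1>>c1coc([C:4]2=[CH:7][CH2:5][C@H:8]3C[C@H:2]3[O:9]2)c1`. The step drawn here, read from left to right, is a hetero-Diels-Alder reaction of a heterodiene with an alkene. The heterodiene is `[CH2:5]=[CH:7][C:4](=[O:9])c1ccco1`, a vinyl ketone whose four-atom chain runs from the terminal methylene carbon C5 through C7 and the carbonyl carbon C4 to the carbonyl oxygen O9. The alkene is `[CH:2]1=[CH:8]C1`, cyclopropene, with its double bond C8-C2 inside a three-membered ring. The product side holds one molecule, `[CH:7]1=[C:4](c2ccco2)[O:9][C@@H:2]2C[C@@H:8]2[CH2:5]1`. C5-C8 is a new bond between the terminal carbon of the heterodiene and one alkene carbon. O9-C2 is a new bond between the carbonyl oxygen and the other alkene carbon. C4-O9 drops to a single bond, as do C5-C7 and C8-C2. C7-C4 rises to a double bond. The new bonds close a six-membered ring containing one oxygen atom, and this ring shares C8-C2 with the three-membered ring, now a cyclopropane. A furan ring stands on C4, joined through the ring carbon beside the furan oxygen. The methylene group of the three-membered ring bridges C8 and C2. Geometries, harmonic frequencies and energies are all computed at B3LYP-D3(BJ)/def2-SVP in the gas phase; in this class two molecules become one; the two reaction energies told here are taken between the separate, relaxed molecules of the two sides, as the product side's energy less the reactant side's. For this step the calculation gives a reaction energy of -55.4 kcal/mol in electronic energy and of -49.7 kcal/mol with zero-point energy: its correction is +5.7 kcal/mol. Joining two molecules into one turns part of their free motion into vibrations; each vibration holds zero-point energy even at absolute zero, and the product side carries more of that energy. Over 22,029 computed steps of every class in which two molecules become one (up to 28 non-hydrogen atoms), +4.5 kcal/mol is the median correction, and from +3.4 kcal/mol to +5.6 kcal/mol lie four in five; for a similar step of a class not counted here: add 4.5 kcal/mol to its electronic reaction energy; margin 1.1 kcal/mol. That margin comes from the classes counted, most of them cycloadditions, and holds less often outside them. In this class by itself 174 steps are counted: a median correction of +5.3 kcal/mol, with four in five from +4.9 kcal/mol to +6.0 kcal/mol; this step lies inside that range. For a further step of the class: add 5.3 kcal/mol to its electronic reaction energy to obtain the one with zero-point energy; margin 0.7 kcal/mol, that range's farthest reach from its median; it is the correction's spread that the margin measures: how accurate the reaction energy is at this level is another matter. On this step the coarser rule gives -50.9 kcal/mol against -49.7 kcal/mol computed: 1.2 kcal/mol apart, outside the coarser rule's margin of 1.1 kcal/mol. By the class's median, -55.4 kcal/mol plus 5.3 kcal/mol, the estimate for this step is -50.1 kcal/mol: a gap of 0.4 kcal/mol to the computed -49.7 kcal/mol, inside the class's margin of 0.7 kcal/mol; here the class's rule comes nearer.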